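For the step `C=C[C:1]#[N+:6][O-:4].C[C:3](C1CC1)=[S:2]>>C=C[C:1]1=[N:6][O:4][C@@:3](C)(C2CC2)[S:2]1`, which bonds have to be made and broken, what are the molecules on each side, and what margin belongs on the calculated result for a further step of its class?

The step drawn here, read from left to right, is a 1,3-dipolar cycloaddition of a nitrile oxide to a thiocarbonyl group.

C1-S2 and O4-C3 are the two bonds to be made: C1-S2 forms between the nitrile carbon and the sulfur, and O4-C3 forms between the oxygen of the nitrile oxide and the thiocarbonyl carbon. No bond breaks as drawn. C1-N6, drawn triple in the nitrile oxide, drops to a double bond, and S2-C3, drawn double in the thiocarbonyl partner, drops to a single bond. The nitrile oxide has a vinyl group on C1, a formal positive charge on N6 and a formal negative charge on O4. Its partner is a thioketone, with a methyl group and a cyclopropyl group on C3. The product is one molecule with a five-membered ring of C1, N6, O4, C3 and S2. N6 and O4 carry no formal charge on this side. C3 is bonded to O4, S2, the methyl group and the cyclopropyl group, and it is drawn with one defined configuration.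

Reaction energies are differences between the separate, relaxed molecules of the two sides; the energies are electronic, in the gas phase; both levels are run on one set of geometries, from B3LYP-D3(BJ)/def2-SVP. At B3LYP-D3(BJ)/def2-SVP this step's reaction energy is -38.0 kcal/mol; at ωB97M-V/def2-TZVP it is -45.6 kcal/mol; that is a shift of -7.6 kcal/mol. Among the 71 steps counted for this class, the median shift is -7.5 kcal/mol and eight of ten fall between -9.4 kcal/mol and -6.5 kcal/mol; this step, one of those counted, lies inside that span. For a further step in this class, the class's rule gives that step's reaction energy at ωB97M-V/def2-TZVP as the one at B3LYP-D3(BJ)/def2-SVP less 7.5 kcal/mol, give or take 1.9 kcal/mol, as far as that span reaches from the median; what the margin covers is the shift's spread among the counted steps, not the error of either level. On this step: -38.0 kcal/mol less 7.5 kcal/mol gives -45.5 kcal/mol; the value computed at ωB97M-V/def2-TZVP is -45.6 kcal/mol; the two values lie 0.1 kcal/mol apart, inside the margin.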